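The one bond to be made in `CC(C)[C:1]([C-:5](S(C)(=O)=O)[N+:9](C)=[CH2:8])=[O:4]>>CC(C)[C:1]1=[C:5](S(C)(=O)=O)[N:9](C)[CH2:8][O:4]1` is C8-O4, joining the methylene carbon C8 to the acyl oxygen O4. Nothing breaks as drawn: N9-C8 drops to a single bond, C1-O4 drops to a single bond, and C5-C1 rises to a double bond. In the reactant, C5 carries the formal negative charge and N9 the formal positive one. C5 also bears the methylsulfonyl group, N9 a methyl group and C1 an isopropyl group. The product has no formal charges and holds a five-membered ring.

The step drawn here, read from left to right, is a ring closure of an acyl azomethine ylide to a 4-oxazoline.

How high is the saddle point between these two ends? The answer depends on what is counted and from where, so the convention comes first. From here on, unless the sentence names something else, read every energy as electronic energy at ωB97M-V/def2-TZVP on geometries from B3LYP-D3(BJ)/def2-SVP in the gas phase and every barrier as measured from the reactant at its lowest located minimum. For this ring closure the calculation finds a 1.2 kcal/mol barrier in electronic energy above the reactant at its lowest located minimum at ωB97M-V/def2-TZVP//B3LYP-D3(BJ)/def2-SVP in the gas phase.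

Does that number stay when the vibrations of the molecule are counted? Zero-point energy is the vibrational energy that a molecule keeps even in its lowest quantum state. With this term included, the step has a 1.2 kcal/mol barrier in electronic energy with zero-point energy above the reactant at its lowest located minimum at ωB97M-V/def2-TZVP//B3LYP-D3(BJ)/def2-SVP in the gas phase.

Which number belongs to enthalpy? Here the closure shows a 0.7 kcal/mol barrier in enthalpy above the reactant at its lowest located minimum at ωB97M-V/def2-TZVP//B3LYP-D3(BJ)/def2-SVP in the gas phase.

And what of free energy? With all vibrations taken as harmonic, the step has a 1.4 kcal/mol barrier in free energy (harmonic, 1 atm) above the reactant at its lowest located minimum at ωB97M-V/def2-TZVP//B3LYP-D3(BJ)/def2-SVP in the gas phase.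

Does the treatment of the low modes touch that figure? Handling them after Grimme gives a 1.5 kcal/mol barrier in free energy (low modes after Grimme, 1 atm) above the reactant at its lowest located minimum at ωB97M-V/def2-TZVP//B3LYP-D3(BJ)/def2-SVP in the gas phase.

What remains is the choice of standard state. Read as a concentration, it gives the harmonic treatment a 1.4 kcal/mol barrier in free energy (harmonic, 1 M) above the reactant at its lowest located minimum at ωB97M-V/def2-TZVP//B3LYP-D3(BJ)/def2-SVP in the gas phase. The low modes after Grimme, on that standard state, give a 1.5 kcal/mol barrier in free energy (low modes after Grimme, 1 M) above the reactant at its lowest located minimum at ωB97M-V/def2-TZVP//B3LYP-D3(BJ)/def2-SVP in the gas phase.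

Where does the step lead, once past the saddle point?

The closure shows a -11.1 kcal/mol reaction energy in electronic energy between the minima at the two ends of the path at B3LYP-D3(BJ)/def2-SVP in the gas phase.

The step has a -17.4 kcal/mol reaction energy in electronic energy between the minima at the two ends of the path at ωB97M-V/def2-TZVP//B3LYP-D3(BJ)/def2-SVP in the gas phase.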